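`C[c:1]1[n:7][n:4][n:3](-c2cccc(-c3cc(F)cc(F)c3)c2)[n:5]1`

Reading the drawing, the groups on the reacting atoms come up straight away: a methyl group sits on C1, and an aryl group sits on N3. That aryl group is a phenyl ring joined to N3 with a second phenyl ring at its meta position, and this second ring carries two fluorine atoms, each meta to the link between the two rings. N4, N5 and N7 carry no substituent. The step as drawn: `C[c:1]1[n:7][n:4][n:3](-c2cccc(-c3cc(F)cc(F)c3)c2)[n:5]1>>C[C:1]#[N+:5][N-:3]c1cccc(-c2cc(F)cc(F)c2)c1.[N:7]#[N:4]`. As drawn, from left to right, this step is a loss of dinitrogen from a 2,5-disubstituted tetrazole to a nitrile imine.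

The ring of the reactant is five-membered, with one carbon and four nitrogens, running C1, N7, N4, N3, N5 and back to C1. C1 and N3 are both bonded to N5, so the two substituted ring atoms have N5 between them. N7 and N4 are the neighbouring pair on the other stretch of the ring, and they carry nothing but their ring bonds.

Two bonds break: C1-N7 and N3-N4. These are the two ring bonds that tie the N7 and N4 pair to the remaining ring atoms, so the ring opens at two places and falls into two molecules. N3 stays bonded to N5. New in the main product: C1-N5 becomes a triple bond, N5 bears a formal positive charge and N3 a formal negative charge, with the methyl group still on C1 and the aryl group still on N3. N4-N7 becomes the triple bond of dinitrogen, the second product. No bond of the methyl group or of the two phenyl rings changes.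

The geometries come from B3LYP-D3(BJ)/def2-SVP; the barriers, electronic energies in the gas phase, count from the minimum at the reactant end of the path. Between M06-2X/def2-TZVP and ωB97M-V/def2-TZVP this step's barrier moves by +1.3 kcal/mol: from 44.9 kcal/mol to 46.2 kcal/mol. Among the 55 steps of its class computed alike the median move is +1.3 kcal/mol; between +1.0 kcal/mol and +1.5 kcal/mol lie eight of ten: this step lies inside that span. A next step of this class computed alike: its barrier at M06-2X/def2-TZVP plus the class's median, give or take 0.3 kcal/mol, is what to expect at ωB97M-V/def2-TZVP: it held in eight of ten or more of these steps. On this step itself 44.9 kcal/mol with the median added gives 46.2 kcal/mol, 0.0 kcal/mol from the 46.2 kcal/mol at ωB97M-V/def2-TZVP: within that allowance; taken as it is, the barrier at M06-2X/def2-TZVP misses that at ωB97M-V/def2-TZVP by 1.3 kcal/mol; this step is one of the 55 steps counted.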